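`C[C:5](O)=[O:6].N[CH:2]=O`

Start with the ring of four atoms at the saddle point of this step, C5, O6, H2 and C2, and with the reaction as drawn: `C[C:5](O)=[O:6].N[CH:2]=O>>C[C:5](O)([OH:6])[C:2](N)=O`. The class of this step gathers steps that start from two molecules, drawn from a public data set and recomputed at one level, in each of which, as here, a carbon-carbon bond forms, a hydrogen-oxygen bond forms, a carbon-hydrogen bond breaks and a carbon-oxygen double bond becomes a single bond. The class takes in which changing bonds share an atom and leaves out all else in a structure; in size the members go up to 10 non-hydrogen atoms.

What are the two molecules? The one on the left, `C[C:5](O)=[O:6]`, is acetic acid. Its C5 is the carboxyl carbon: it carries a methyl group and a hydroxyl group, and O6 is the oxygen doubly bonded to it. The other, `N[CH:2]=O`, is formamide. Its C2 is the carbonyl carbon: it carries an amino group, a doubly bonded oxygen and the hydrogen H2. Which atoms take part? You have two from each molecule: C5 and O6 from acetic acid, C2 and H2 from formamide. In formamide, C2-H2 breaks. In acetic acid, C5-O6 drops to a single bond. Which atom bears H2 in the product? That is O6, and O6-H2 is a new bond. What stands at C2 in place of H2? That is C5, and the new bond C5-C2 joins the two molecules into one, `C[C:5](O)([OH:6])[C:2](N)=O`. What does each carbon bear now? You can read it off the drawing: C5 has four single bonds, to its methyl group, to two hydroxyl groups and to C2, while C2 is now the carbonyl carbon of an amide that bears C5.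

The two barriers are taken from the separated molecules; one level serves throughout, B3LYP-D3(BJ)/def2-SVP, for geometries and harmonic frequencies too; free energies are for ideal gases at 1 atm each, 298.15 K; in this class two molecules meet at the saddle point. The Gibbs free energy of activation is the electronic barrier plus the changes in zero-point energy and thermal enthalpy, plus the entropy term, which is minus the temperature times the change in entropy. This step's barrier goes from 70.3 kcal/mol in electronic energy to 81.2 kcal/mol in free energy: by +10.9 kcal/mol. By itself the entropy term is +12.6 kcal/mol: two molecules that moved freely are one unit at the saddle point, and that motion is now vibration. The class is counted over 86 steps: their median correction is +9.3 kcal/mol, and four in five of them fall between +7.4 kcal/mol and +10.7 kcal/mol; the step told here lies over that range. For a further step of the class: its electronic barrier plus 9.3 kcal/mol, margin 1.9 kcal/mol: enough in at least four of five counted steps. Here: 70.3 kcal/mol plus 9.3 kcal/mol makes 79.6 kcal/mol, against 81.2 kcal/mol computed: 1.6 kcal/mol apart, inside the margin; the margin is the longer of that range's two sides from the median, so a step beyond the end nearer the median can still lie inside it.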